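Drawn with its labels, the step is `Fc1c(OC[CH:4]=[CH2:1])[c:9]c(c(F)c1)-c1ccc(N2C[C@H](CO)OC2=O)cc1>>[c:9]12c(c(F)cc(F)c2-c2ccc(N3C[C@H](CO)OC3=O)cc2)OC[C@H:4]1[CH2:1]`.

C9 is a ring carbon of the difluorinated benzene ring, and it bears the unpaired electron and no substituent. One ring neighbour of C9 carries the allyloxy oxygen; the other carries a second aryl ring, the one joined to the nitrogen of the cyclic carbamate. Both fluorines stand on other ring carbons, neither bonded to C9. In the allyl group, C4 is the inner alkene carbon, attached to the oxygen through one methylene, and C1 is the terminal methylene.

Which bonds change? As drawn, C4-C9 forms and none breaks, and C1-C4 drops to a single bond. In the product, C1 is a methylene radical on C4, outside the new ring.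

The step is a closure of a five-membered ring by an aryl radical on an allyl group.

How far apart are C4 and C9 at the saddle, and what length does C1-C4 have there? The calculation gives a C4-C9 distance of 2.32 Å in the transition structure, with C1-C4 measuring 1.35 Å at the saddle point.

What do the drawn structures on either side of that picture look like in numbers? The reactant has C1-C4 of length 1.32 Å in the path's first minimum. The product has C4-C9 measuring 1.52 Å at the product end of the path, with a C1-C4 distance of 1.49 Å in the path's last minimum.

How high is the barrier to this closure, and what lies beyond it in energy?

Both energies and geometries were computed with a neural network potential named OrbMol v2.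

For the energies, the scale is gas-phase electronic energy, from the reactant-side minimum.

The closure faces a 3.6 kcal/mol barrier. The path was followed from one starting conformer.

For the whole step, the computation gives a reaction energy that comes to -32.9 kcal/mol between the minima at either end. The potential was fitted to ωB97M-V with def2-TZVPD.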